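In `C[C:9](O/[C:7](N)=[CH:1]/O)=[O:4]>>C[C@:9]12O[C@@:7]1(N)[C@H:1](O)[O:4]2`, which bonds have to be made, and which lose order?

The steps classed with this one are steps that start from one molecule, taken from a public data set and computed anew; they share one pattern of bonds with it: a carbon-carbon bond forms, a carbon-oxygen bond forms, a carbon-carbon double bond becomes a single bond and a carbon-oxygen double bond becomes a single bond. The sorting looks at the changing bonds and at which of them share an atom, at nothing beyond in the molecule; the members hold up to 9 non-hydrogen atoms.

Two bonds have to be made, C9-C7 and C1-O4. C7-C1 drops to a single bond, and C9-O4 drops to a single bond as well. The reactant is one open-chain ester. C9 is its carbonyl carbon: it bears a methyl group, the doubly bonded O4 and the ester oxygen, and that oxygen is the link from C9 to C7. C7 is an alkene carbon bearing the ester oxygen and an amino group, with C1 as its double-bonded partner. C1 is the other alkene carbon, and it bears a hydroxyl group and one hydrogen. Read along the chain, the atoms run O4, C9, ester oxygen, C7, C1, so the new C1-O4 bond joins the two ends and the new C9-C7 bond spans the ester oxygen. The product has two rings that share C9-C7: a three-membered ring holding the former ester oxygen, and a four-membered ring of C9, C7, C1 and O4. C9 now bears two oxygens, C7 bears one oxygen and the amino group, and C1 bears O4, the hydroxyl group and the hydrogen.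

The two barriers told here count from the minimum at the reactant end of the path; in this class one molecule passes through the saddle point; all at B3LYP-D3(BJ)/def2-SVP in the gas phase, the geometries and harmonic frequencies too. The energy that vibrations keep at absolute zero, the zero-point energy, differs between starting point and saddle point: that difference is added to the electronic barrier. With zero-point energy the barrier of this step reads 70.1 kcal/mol, in electronic energy 71.4 kcal/mol: they differ by the correction, -1.3 kcal/mol. Four in five of 107 counted steps of the class show a correction from -2.5 kcal/mol to -1.0 kcal/mol, median -1.6 kcal/mol; this step's correction lies inside that range. For a further step of the class: its electronic barrier less 1.6 kcal/mol, margin 0.9 kcal/mol: enough in at least four of five counted steps. Applied here the rule yields 69.8 kcal/mol, the calculation 70.1 kcal/mol; that leaves 0.3 kcal/mol, which is inside the margin.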